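`C[Si:5](C)(C)[C@@H:1]1[CH:2]=[CH:6][CH:9]=[C:8]1C1CC1`

Start with the ring, which has five carbons and two double bonds. The trimethylsilyl group sits on C1, a saturated ring carbon that also carries one hydrogen. Next to it stands C8, which carries a cyclopropyl group and is one end of the double bond C8-C9. On the other side of C1, the second double bond is C2-C6. The step as drawn is `C[Si:5](C)(C)[C@@H:1]1[CH:2]=[CH:6][CH:9]=[C:8]1C1CC1>>C[Si:5](C)(C)[C@:8]1(C2CC2)[CH:1]=[CH:2][CH:6]=[CH:9]1`.

As drawn, from left to right, this step is a [1,5]-sigmatropic shift of a silyl group around a cyclopentadiene ring.

Si5-C1 breaks and Si5-C8 forms. C1-C2 and C9-C6 rise to double bonds, while C8-C9 and C6-C2 drop to single bonds.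

The forecaster pictured silicon bridging C1 and C8 on the way across. It reasoned that silicon would use its large, polarizable valence shell to hold partial bonds to both carbons at once. It argued that long, soft silicon-carbon bonds would tolerate that stretched structure. It expected this shift to be easier than a hydrogen or carbon shift on the same ring. The forecaster expected the cyclopropyl group on C8 to get in the way at the bridging structure and to nudge the barrier upward.

The forecaster expected the product to be the less favourable isomer. It reasoned that the cyclopropyl group would lose its conjugation with the ring double bonds once it sat on saturated C8. It thought an unsubstituted diene would be worth less than the substituted diene of the reactant. It also expected trouble from the trimethylsilyl and cyclopropyl groups sharing C8 on a small ring. The forecaster thought the silicon-carbon bond would be similar in both isomers. It concluded that the step would end uphill.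

So how high is the climb? Barriers are counted from the reactant at its lowest located minimum; unless something else is named they are given in electronic energy, in the gas phase, at ωB97M-V/def2-TZVP//B3LYP-D3(BJ)/def2-SVP. The calculation places the saddle point at a barrier of 15.5 kcal/mol in electronic energy above the reactant at its lowest located minimum at ωB97M-V/def2-TZVP//B3LYP-D3(BJ)/def2-SVP in the gas phase.

The blind forecast of 17.0 kcal/mol for the barrier in electronic energy above the reactant at its lowest located minimum at ωB97M-V/def2-TZVP//B3LYP-D3(BJ)/def2-SVP in the gas phase was 1.5 kcal/mol too high, which counts as a hit.

The path's own reactant end is a second starting point, and from there the count comes to a barrier of 15.5 kcal/mol in electronic energy above the minimum at the reactant end of the path at ωB97M-V/def2-TZVP//B3LYP-D3(BJ)/def2-SVP in the gas phase.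

Next comes the choice of method. Keeping the structures of the saddle point and of the minima on both sides as B3LYP-D3(BJ)/def2-SVP gave them, the barrier in electronic energy above the reactant at its lowest located minimum in the gas phase is 17.3 kcal/mol at B3LYP-D3(BJ)/def2-SVP, 14.7 kcal/mol at M06-2X/def2-TZVP, 14.9 kcal/mol at PBE0-D3(BJ)/def2-TZVP, 17.8 kcal/mol at ωB97X-D/6-311+G(d,p) and 15.5 kcal/mol at ωB97M-V/def2-TZVP. Set against the method that made the geometries, going from B3LYP-D3(BJ)/def2-SVP to M06-2X/def2-TZVP//B3LYP-D3(BJ)/def2-SVP, in electronic energy in the gas phase, lowers the barrier, counted from the reactant at its lowest located minimum, by 2.6 kcal/mol. In the same comparison, going from B3LYP-D3(BJ)/def2-SVP to PBE0-D3(BJ)/def2-TZVP//B3LYP-D3(BJ)/def2-SVP, in electronic energy in the gas phase, lowers the barrier, counted from the reactant at its lowest located minimum, by 2.4 kcal/mol. Third, going from B3LYP-D3(BJ)/def2-SVP to ωB97X-D/6-311+G(d,p)//B3LYP-D3(BJ)/def2-SVP, in electronic energy in the gas phase, moves the barrier, counted from the reactant at its lowest located minimum, by 0.5 kcal/mol, which counts as about the same.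

Solvent comes last, with two continuum treatments for each of two liquids. First, going from the gas phase to a conductor-like polarizable continuum model of acetonitrile at B3LYP-D3(BJ)/def2-SVP, in electronic energy, moves the barrier, counted from the reactant at its lowest located minimum, by 0.1 kcal/mol, which counts as about the same, and going from the gas phase to the SMD (solvation model based on density) continuum model of acetonitrile at B3LYP-D3(BJ)/def2-SVP, in electronic energy, moves the barrier, counted from the reactant at its lowest located minimum, by 0.2 kcal/mol, which counts as about the same. For the other liquid, going from the gas phase to a conductor-like polarizable continuum model of toluene at B3LYP-D3(BJ)/def2-SVP, in electronic energy, moves the barrier, counted from the reactant at its lowest located minimum, by 0.0 kcal/mol, which counts as about the same, and going from the gas phase to the SMD (solvation model based on density) continuum model of toluene at B3LYP-D3(BJ)/def2-SVP, in electronic energy, moves the barrier, counted from the reactant at its lowest located minimum, by 0.0 kcal/mol, which counts as about the same.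

Now to where the step leads. The path ends with a reaction energy in electronic energy between the minima at the two ends of the path at ωB97M-V/def2-TZVP//B3LYP-D3(BJ)/def2-SVP in the gas phase that comes to 3.7 kcal/mol. The calculation also returns a reaction energy in electronic energy between the minima at the two ends of the path at B3LYP-D3(BJ)/def2-SVP in the gas phase that comes to 4.5 kcal/mol. The two sides show a reaction energy in electronic energy between the separate, relaxed molecules of the two sides at ωB97M-V/def2-TZVP//B3LYP-D3(BJ)/def2-SVP in the gas phase that comes to 3.7 kcal/mol.

The blind forecast of 4.0 kcal/mol for the reaction energy in electronic energy between the separate, relaxed molecules of the two sides at ωB97M-V/def2-TZVP//B3LYP-D3(BJ)/def2-SVP in the gas phase was 0.3 kcal/mol too high, which counts as a hit.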